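Question: for the step `C[C:10]1=[CH:13][CH:6]=[C:3](C2OCCO2)[CH2:12][CH2:7]1.Cl[C:2]#[CH:4]>>C[c:10]1[cH:13][cH:6][c:3](C2OCCO2)[cH:12][cH:7]1.Cl[CH:2]=[CH2:4]`, which bonds change between the named atoms, and what barrier does the calculation give for it?

The bonds H12-C4 and H7-C2 have to be made, and the bonds H12-C12 and C7-H7 have to be broken. As drawn, from left to right, this step is a transfer of two hydrogens from a cyclohexadiene to an alkyne, drawn as one step.

The cyclohexadiene `C[C:10]1=[CH:13][CH:6]=[C:3](C2OCCO2)[CH2:12][CH2:7]1` is a six-membered carbon ring with two neighbouring methylene carbons, C12 and C7, and with double bonds C10-C13 and C6-C3 joined through the single bond C13-C6. C12 carries H12 and is bonded to C3, while C7 carries H7 and is bonded to C10. C10 bears a methyl group. C3, across the ring from C10, bears a five-membered ring with two oxygens, attached through the carbon between those oxygens. The alkyne `[CH:4]#[C:2]Cl` has the triple bond C4-C2, where C2 bears chlorine and C4 bears one hydrogen.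

In chloroethene, `[CH2:4]=[CH:2]Cl`, C4-C2 drops to a double bond; C2 now bears chlorine and the former H7, and C4 bears two hydrogens, one of them the former H12. The six-membered ring of `C[c:10]1[cH:13][cH:6][c:3](C2OCCO2)[cH:12][cH:7]1` is a benzene ring: C12-C7, C12-C3, C7-C10 and C13-C6 gain double-bond character, C10-C13 and C6-C3 lose double-bond character, and C12 and C7 each bear one hydrogen.

Electronic energies in the gas phase, barriers from the separated molecules; both levels on geometries from B3LYP-D3(BJ)/def2-SVP. 20.1 kcal/mol at B3LYP-D3(BJ)/def2-SVP, 24.4 kcal/mol at B3LYP-D3(BJ)/def2-TZVP: this step's barrier moves by +4.3 kcal/mol between the two. For that change the class's median is +3.8 kcal/mol over 46 steps computed alike; eight of ten lie between +3.4 kcal/mol and +4.2 kcal/mol; this step lies over the upper end of that span. For a next step of this class computed alike, add the class's median to its barrier at B3LYP-D3(BJ)/def2-SVP and allow 0.4 kcal/mol either way for the barrier at B3LYP-D3(BJ)/def2-TZVP: no fewer than eight of ten counted steps lay within the allowance. By themselves this step's two barriers differ by 4.3 kcal/mol; the median puts the sum at 23.9 kcal/mol, a distance of 0.5 kcal/mol: outside the allowance. This step is itself among the 46 steps counted. B3LYP-D3(BJ)/def2-TZVP puts this step's barrier too low: on the same geometries ωB97M-V/def2-TZVP gives 31.5 kcal/mol.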